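What could a forecaster see here, and what could it not? It saw the reaction as drawn, `C[N:2]=[N+:4]=[N-:1].CC(=O)OCC[C:3]#[CH:9]>>CC(=O)OCC[c:3]1[n:1][n:4][n:2](C)[cH:9]1`. It saw the bonds that change, the level and the medium, and no number of the calculation.

The step drawn here, read from left to right, is a 1,3-dipolar cycloaddition of an azide to an alkyne.

Partner A is `C[N:2]=[N+:4]=[N-:1]`, which bears N1, N2 and N4, and partner B is `[CH:9]#[C:3]CCOC(C)=O`, which bears C3 and C9. On the drawing, N2 carries the methyl group, N1 is the terminal nitrogen of the azide chain, and N4 stands between them. C3 is the internal alkyne carbon and carries the chain with the ester group. C9 is the terminal alkyne carbon with its hydrogen. N2-C9 and N1-C3 are the two bonds that form, and they close a five-membered ring.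

What has to be settled from that drawing alone? There is the barrier, there are the lengths of the two new bonds, and there is the place of the transition state on the path. The forecaster reasoned that neither partner was strongly activated. It argued that two methylene units would insulate the ester group from the alkyne. It expected no push-pull polarisation to ease the climb from the complex of the two partners. It thought N1 the more reactive end of the azide and expected N1-C3 to be somewhat more advanced than N2-C9. It judged that both lengths would place the transition state in the middle of the path.

Now the first thing to be known: how high is the climb? For the energies, unless something else is named, barriers are counted from the complex of the two partners and given in electronic energy, in the gas phase, at ωB97M-V/def2-TZVP//B3LYP-D3(BJ)/def2-SVP. From the separated molecules the calculation gives a barrier of 12.9 kcal/mol at B3LYP-D3(BJ)/def2-SVP in the gas phase, in electronic energy, above the separated molecules. From the complex the figure is a barrier of 24.2 kcal/mol at ωB97M-V/def2-TZVP//B3LYP-D3(BJ)/def2-SVP in the gas phase, in electronic energy, above the complex of the two partners. The blind forecast of 27.0 kcal/mol for the barrier in electronic energy above the complex of the two partners at ωB97M-V/def2-TZVP//B3LYP-D3(BJ)/def2-SVP in the gas phase was 2.8 kcal/mol too high.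

Where does the path end? Its two minima are separated by a -69.8 kcal/mol reaction energy at ωB97M-V/def2-TZVP//B3LYP-D3(BJ)/def2-SVP in the gas phase, in electronic energy, between the minima at the two ends of the path.

What does the climb pay for? Bending each molecule to its shape at the saddle point has a price, and the electronic distortion energy of partner A at B3LYP-D3(BJ)/def2-SVP in the gas phase, 19.7 kcal/mol, is larger than that of partner B, 10.2 kcal/mol. What do the bent partners get back from each other at that point? Their contact brings an electronic interaction energy of -17.1 kcal/mol between the two distorted partners at the transition state at B3LYP-D3(BJ)/def2-SVP in the gas phase. Which frontier pair stands closer in energy? The gap from the HOMO of partner B to the LUMO of partner A at B3LYP-D3(BJ)/def2-SVP, 6.6 eV, is smaller than the gap from the HOMO of partner A to the LUMO of partner B at B3LYP-D3(BJ)/def2-SVP, 7.3 eV.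

How far apart do the reacting atoms stand at the top of the climb? The optimised structure has N2-C9 at 2.13 Å at the transition state. The forecast of 2.28 Å for N2-C9 was 0.15 Å too long, which counts as a hit. Across the other new bond, the same structure has N1-C3 at 2.21 Å. The forecast of 2.20 Å for N1-C3 was 0.01 Å too short, which counts as a hit. Set side by side, N1-C3 at the transition state, 2.21 Å, is longer than N2-C9, 2.13 Å. By these lengths, the forecast that N1-C3 would be the more advanced bond does not hold. What do these contacts become in the ring? The product end of the path has N2-C9 at 1.36 Å at the product end of the path and N1-C3 at 1.36 Å.

A length alone leaves open how much bond is present. The charges are IAO charges and the bond orders are of Wiberg's kind, in the IAO basis, at B3LYP-D3(BJ)/def2-SVP. How many stages does the path have? Along the path the bonds change in one stage. At the saddle point the new bonds show a bond order of 0.31 for N2-C9 at the transition state and a bond order of 0.29 for N1-C3. Along the azide and in the alkyne, the same point has a bond order of 1.45 for N2-N4, a bond order of 2.14 for N4-N1 and a bond order of 2.53 for C9-C3.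

What remains is the place on the path, and that needs each new bond's progress. N2-C9 has covered 25% of the way to its product bond order, and N1-C3 has covered 22% of the way to its product bond order. On average the two forming bonds stand at 23% of their change in bond order. The blind forecast that the transition state would be central does not hold: the transition state is early.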